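`N#CC[C:5](CC#N)=[O+:9][O-:2].N#CCC[NH2:4]`

Two cyanomethyl groups sit on C5, the carbon of the carbonyl oxide `N#CC[C:5](CC#N)=[O+:9][O-:2]`, and one methylene group separates each of their cyano groups from C5. In the same molecule O9, doubly bonded to C5, carries a formal positive charge, and the terminal O2 carries a formal negative charge. A cyanoethyl group sits on N4 of the primary amine `N#CCC[NH2:4]`, with two methylene groups between N4 and the cyano group. N4 bears two hydrogens, one of them named H4. The product side holds one molecule, `N#CCC[NH:4][C:5](CC#N)(CC#N)[O:9][OH:2]`. As drawn, from left to right, this step is an addition of an N-H bond across a carbonyl oxide. On the product side C5-N4 is a new bond, and it links the carbon of the carbonyl oxide to the amine nitrogen. O2-H4 is new as well, and N4-H4 is lost. C5-O9 drops to a single bond. The formal charges on O9 and O2 are absent from the product. N4 is there the nitrogen of a secondary amine. C5 carries four single bonds, to N4, O9 and the two cyanomethyl groups, and these two groups are alike, so C5 is no stereocentre. The two oxygens are a hydroperoxide group on C5, with the former H4 bonded to O2. The geometries, the harmonic frequencies and the energies all come from one level, B3LYP-D3(BJ)/def2-SVP in the gas phase; both reaction energies are taken between the separate, relaxed molecules of the two sides, the reactant side's energy being taken off the product side's; the class is one in which two molecules become one; each species counts as an ideal gas at 1 atm, 298.15 K; what is called the entropy term is minus the temperature times the change of entropy: plus where entropy is lost, minus where it is gained. The correction of this step is +15.8 kcal/mol: its reaction energy is -52.6 kcal/mol in electronic energy and -36.8 kcal/mol in free energy. By itself the entropy term is +13.3 kcal/mol: of two molecules' translation and rotation only one molecule's is left in the product; the rest of the correction, +2.5 kcal/mol, is zero-point energy and thermal enthalpy. For the 30,148 computed steps of whatever class in which two molecules become one, the largest with 28 non-hydrogen atoms, the median of the corrections is +18.1 kcal/mol and four in five fall between +16.0 kcal/mol and +19.8 kcal/mol; a step of an unknown class can go by the rule by the count of molecules: add 18.1 kcal/mol to its electronic reaction energy, with a margin of 2.1 kcal/mol. The margin is too narrow for some kinds of joining, though, whose correction is only about 15 kcal/mol. +15.8 kcal/mol is the median correction of 41 counted steps of this one class; four in five of them lie from +13.9 kcal/mol to +17.2 kcal/mol; this step's own correction lies inside that range. The class's own rule puts the reaction energy in free energy of a further step of the class at its electronic reaction energy plus 15.8 kcal/mol, margin 1.9 kcal/mol, that range's farthest reach from its median, which covers at least four in five of the counted steps; a margin here is on the correction alone, not on the reaction energy's own accuracy. On this step the rule by the count of molecules gives -34.5 kcal/mol against -36.8 kcal/mol computed: 2.3 kcal/mol apart, outside the count's margin of 2.1 kcal/mol. With the class's median, -52.6 kcal/mol plus 15.8 kcal/mol, the estimate for this step, -36.8 kcal/mol, meets the computed value to the tenth; of the two the class's rule lands nearer.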